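How far along its path does the saddle point of this step lie, and where does that place the step among the other steps of its class?

At the reactant end of the path, before any bond has started to change, stands an open chain of six carbon atoms carrying a dimethylamide group. The step as drawn is `CN(C)C(=O)[C:9](/[CH:2]=[CH:8]\[CH:6]=[CH2:3])=[CH2:4]>>CN(C)C(=O)[C:9]1=[CH:2][CH:8]=[CH:6][CH2:3][CH2:4]1`.

As drawn, from left to right, this step is a 6 pi electrocyclic ring closure.

Read along the chain of the reactant `[CH2:3]=[CH:6]/[CH:8]=[CH:2]\[C:9](=[CH2:4])C(=O)N(C)C`, the carbon atoms run C4, C9, C2, C8, C6, C3. Three double bonds lie on this chain: C9-C4, C8-C2 and C3-C6. Two single bonds link them: C2-C9 and C6-C8. The two ends of the chain are methylene ends: C3 and C4 each carry two hydrogens and are bonded to one chain neighbour. C2, C8 and C6 each carry one hydrogen and two chain neighbours.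

C9 is the substituted atom of the chain. It carries no hydrogen, and its three neighbours are C4, C2 and the carbonyl carbon of the dimethylamide group. The group therefore sits on an inner atom of the chain, directly next to the methylene end C4, while the other methylene end, C3, has only C6 beside it. The nitrogen of the group bears two methyl groups.

One bond forms in this step: C3-C4 closes the chain on itself, joining the two methylene ends. As drawn, no bond breaks. The other changes are changes of order along the chain. C9-C4 drops to a single bond, C8-C2 drops to a single bond, and C3-C6 drops to a single bond. C2-C9 rises to a double bond, and C6-C8 rises to a double bond.

The product `CN(C)C(=O)[C:9]1=[CH:2][CH:8]=[CH:6][CH2:3][CH2:4]1` is a six-membered carbon ring, made up of C9, C2, C8, C6, C3 and C4. Its two double bonds are C2-C9 and C6-C8, linked through C8-C2, and C3 and C4 are now adjacent methylene groups of the ring. The dimethylamide group stays on C9, and none of its own bonds stands among those that change.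

A bond's progress is the share made of its change in Wiberg bond order from end to end of the path; the energies, electronic, in the gas phase, at B3LYP-D3(BJ)/def2-SVP, count from the minimum at the reactant end of the path.

The barrier comes to 17.4 kcal/mol, the reaction energy to -25.9 kcal/mol.

The saddle point has C3-C4 at 2.27 Å (bond order 0.42).

40%: so far the forming bond has come at the saddle point; over 174 steps of the class, computed alike, the median is 40%, and the middle eight tenths run from 37% to 41%: this step lies at that median.

These steps split at their median reaction energy, -22.7 kcal/mol: the more downhill half has its saddle points at a median of 41%, the other half at 39%: 2 points apart, the more downhill half the further along, but step by step the tie is weak (a correlation of -0.45 between reaction energy and progress; short of -0.50): in this class the two halves do not part clearly; this step is of the more downhill half.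

Beside two other classes computed alike, from the most downhill on, each with its median reaction energy and the median of how far the bonds have come at its saddle points: 158 steps of the kind a 1,3-dipolar cycloaddition of an azimine to an alkyne: -51.5 kcal/mol, 30%; this step's own class, 174 steps: -22.7 kcal/mol, 40%; 71 steps of the kind a 1,3-dipolar cycloaddition of nitrous oxide to an alkene: +0.9 kcal/mol, 42%.

In this step's class the bonds have come within 3 points of the class's median in eight of ten or more of the steps: so much to allow for on a next step of the class. At the more reliable ωB97M-V/def2-TZVP the median reaction energy for the 1,3-dipolar cycloaddition of nitrous oxide to an alkene would be about -5 kcal/mol in place of +0.9 kcal/mol, so over half of the steps counted for it are downhill, not uphill.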